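Which groups sit on the reacting atoms? You can read them off the drawing: `C[C:7](=O)[N:8](C)[C:6](=O)[NH2:3]>>C[N:8]=[C:6]=O.C[C:7](=O)[NH2:3]`. In this step, as in every member of its class, a carbon-nitrogen bond forms, two carbon-nitrogen bonds break and a carbon-nitrogen single bond becomes a double bond; the members are steps that start from one molecule, all from a public data set and recomputed here. In the steps of one class the same bonds change and the same ones share an atom; the members have at most 10 non-hydrogen atoms.

Start at the centre of the reactant, with N8. What does it carry? You find three carbon neighbours: a methyl group, C7 and C6. And what is on C7? A methyl group and a doubly bonded oxygen, which you recognise as an acetyl group. What about C6? It has a doubly bonded oxygen and an amino group, whose nitrogen is N3. You are looking at a urea with an acetyl group and a methyl group on one nitrogen, while its other nitrogen, N3, carries two hydrogens. Which bonds change? C6-N3 breaks and C7-N3 forms. N8-C7 breaks too, and N8-C6 rises to a double bond. At the saddle point the reacting atoms C7, N3, C6 and N8 form a ring of four atoms. What do you get from the one molecule? You get two. One is methyl isocyanate, in which C6 bears double bonds to N8 and to oxygen. The other is acetamide, in which C7 bears the amino group of N3.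

Electronic energies in the gas phase, barriers from the minimum at the reactant end of the path; both levels on geometries from B3LYP-D3(BJ)/def2-SVP. The barrier of this step: 53.4 kcal/mol at B3LYP-D3(BJ)/def2-SVP; 52.9 kcal/mol at ωB97M-V/def2-TZVP; the move, -0.5 kcal/mol. The class's own record, 162 steps computed alike: a median move of +0.1 kcal/mol, eight of ten from -2.4 kcal/mol to +4.5 kcal/mol: this step lies inside that span. In the median the class hardly moves, by +0.1 kcal/mol: what matters is the allowance; the barrier at ωB97M-V/def2-TZVP of a next step computed alike is estimated by its barrier at B3LYP-D3(BJ)/def2-SVP with the class's median added, give or take 4.4 kcal/mol: it held in eight of ten or more of these steps. If nothing is added, this step's barrier at B3LYP-D3(BJ)/def2-SVP is 0.5 kcal/mol off the one at ωB97M-V/def2-TZVP; with the median added the sum reads 53.5 kcal/mol and misses by 0.6 kcal/mol: within the allowance; on this step the median added makes the miss larger, not smaller. This step belongs to the 162 steps counted.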